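What has to happen at the three nitrogens and two carbons of `C[Si](C)(C)[N:3]=[N+:2]=[N-:7].C/[CH:8]=[CH:9]/[N+](=O)[O-]>>C[Si](C)(C)[N:3]1[N:2]=[N:7][C@@H:9]([N+](=O)[O-])[C@@H:8]1C` for a ring to close in a single step?

To name the players, partner A is `C[Si](C)(C)[N:3]=[N+:2]=[N-:7]`, which bears N2, N3 and N7, and partner B is `C/[CH:8]=[CH:9]/[N+](=O)[O-]`, which bears C8 and C9. N3 carries the trimethylsilyl group, and N7 is the free end of the azide. C8 bears a methyl group and C9 the nitro group. N3-C8 forms and N7-C9 forms. The product is a ring of five atoms in which C8-C9 and N2-N3 each drop to a single bond.

How close have the two ends come at the saddle point? In the optimised structure, where the reacting atoms form a ring of five, N7-C9 at the transition state, 2.18 Å, is longer than N3-C8, 1.99 Å.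

What do these distances mean in terms of bonding? For what comes next, the charges are IAO charges and the bond orders are of Wiberg's kind, in the IAO basis, at B3LYP-D3(BJ)/def2-SVP. By that measure N3-C8 has made 47% of its change in bond order at the transition state, and N7-C9 has made 34% of its change in bond order.

Where between reactant and product does this place the saddle point? Judged by the new bonds, on average the two forming bonds stand at 40% of their change in bond order, and this is a central transition state. Along the computed path, the path runs in one stage.

Which partner gives electrons to the other? Of the two frontier pairings, the gap from the HOMO of partner B to the LUMO of partner A at B3LYP-D3(BJ)/def2-SVP, 7.9 eV, is larger than the gap from the HOMO of partner A to the LUMO of partner B at B3LYP-D3(BJ)/def2-SVP, 4.7 eV. The charge count points the same way: partner A has given up 0.08 e of charge at the transition state.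

What does it cost to bend each partner into shape? As a convention for the energies, barriers are counted from the complex of the two partners; unless something else is named they are given in free energy (low modes after Grimme, 1 M), in the gas phase, at ωB97M-V/def2-TZVP//B3LYP-D3(BJ)/def2-SVP. Between the two molecules, the electronic distortion energy of partner B at B3LYP-D3(BJ)/def2-SVP in the gas phase, 11.8 kcal/mol, is smaller than that of partner A, 24.6 kcal/mol. Against this cost stands an electronic interaction energy of -23.7 kcal/mol between the two distorted partners at the transition state at B3LYP-D3(BJ)/def2-SVP in the gas phase.

How high is the barrier, then? The calculation arrives at a barrier in free energy (low modes after Grimme, 1 M) above the complex of the two partners at ωB97M-V/def2-TZVP//B3LYP-D3(BJ)/def2-SVP in the gas phase that comes to 25.9 kcal/mol.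

Where does the step end? The ring is reached with a -12.2 kcal/mol reaction energy in free energy (low modes after Grimme, 1 M) between the minima at the two ends of the path at ωB97M-V/def2-TZVP//B3LYP-D3(BJ)/def2-SVP in the gas phase.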